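Which bonds change in this step, between which named atoms, and what does each reacting atom carry on either side of the arrow? In `[CH3:7][OH:9].COC(=O)c1ccc(/[CH:6]=[N:3]/C)cc1>>[CH2:7]=[O:9].COC(=O)c1ccc([CH2:6][NH:3]C)cc1`, the groups on the reacting atoms can be read off directly: C7 carries O9 and three hydrogens, H7 among them; O9 carries H9; C6 carries one hydrogen and a benzene ring; N3 carries a methyl group. The step drawn here, read from left to right, is an uncatalysed transfer of two hydrogens from an alcohol to an imine.

The alcohol is methanol. Its one carbon, C7, has no carbon neighbour, and H9 is the one hydrogen on O9. The imine has a double bond between C6 and N3, and N3 bears no hydrogen. The benzene ring of the imine has six carbons and carries two substituents para to each other: the imine group and a methyl ester group, attached through its carbonyl carbon. None of the atoms of the ester group has a label, and the ring atoms have none either.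

Two bonds form and two break. H7-C7 breaks and H7-C6 forms, so H7 passes from carbon to carbon. O9-H9 breaks and H9-N3 forms, so H9 passes from oxygen to nitrogen. C7-O9 rises to a double bond, and C6-N3 drops to a single bond.

New on the right are formaldehyde, in which C7 bears two hydrogens and a double bond to O9, and a secondary amine, in which C6 bears the former H7 beside its original hydrogen and N3 bears the former H9 beside the methyl group.

B3LYP-D3(BJ)/def2-SVP for energies, geometries and harmonic frequencies alike, ideal gases at 298.15 K and 1 atm each; in this class two molecules meet at the saddle point, and barriers count from the separated molecules. From electronic to Gibbs free energy a barrier adds three changes: zero-point energy, thermal enthalpy, and entropy times minus the temperature. The barrier goes from 21.1 kcal/mol in electronic energy to 31.0 kcal/mol in free energy: by +9.9 kcal/mol. By itself the entropy term is +12.2 kcal/mol: two molecules that moved freely are one unit at the saddle point, and that motion is now vibration. Four in five of 76 counted reactions of the class show a correction from +10.0 kcal/mol to +12.3 kcal/mol, median +10.6 kcal/mol; here it lies under that range. A margin of 1.7 kcal/mol around the electronic barrier plus 10.6 kcal/mol took in at least four in five of these reactions: keep it for a further reaction. This reaction's own sum, 31.7 kcal/mol, misses the computed 31.0 kcal/mol by 0.7 kcal/mol: inside the margin; the margin is the longer of that range's two sides from the median, so a reaction beyond the end nearer the median can still lie inside it. This step's electronic barrier is better taken from ωB97M-V/def2-TZVP, which on the same geometries gives 31.3 kcal/mol.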